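`COC/[C:4](=[N:2]\C)[O:5][C:1](C)=O`

Read off the drawing, a methyl group sits on N2, a methoxymethyl group on C4 and a methyl group on C1: `COC/[C:4](=[N:2]\C)[O:5][C:1](C)=O>>COC[C:4]([N:2](C)[C:1](C)=O)=[O:5]`. The step drawn here, read from left to right, is a Mumm rearrangement.

How are the atoms of the reactant joined? It is an open chain. C4 has three partners: N2 through a double bond, O5 through a single bond, and the methylene carbon of the methoxymethyl group. O5 links C4 to C1, the carbon of an acetyl group, which bears a carbonyl oxygen as well as its methyl group. As drawn, N2 has no bond to C1.

Which bonds change between these labelled atoms? The N2-C1 bond forms and the O5-C1 bond breaks. C4-N2 drops to a single bond, and C4-O5 rises to a double bond.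

What is new in the product? N2 now bears two carbonyl carbons, C1 and C4, along with its methyl group, and O5 is the carbonyl oxygen on C4.

Harmonic frequencies, geometries and energies all come from B3LYP-D3(BJ)/def2-SVP, gas phase; both barriers are heights above the reactant at its lowest located minimum; throughout this class one molecule passes through the saddle point. The zero-point energy is the vibrational energy left at absolute zero; the saddle point's share less the starting point's is added to the electronic barrier. This step shows 18.4 kcal/mol as electronic barrier and 17.7 kcal/mol with zero-point energy, hence a correction of -0.7 kcal/mol. 155 steps of the class are counted: their median correction is -0.8 kcal/mol, and four of five run from -1.1 kcal/mol to -0.6 kcal/mol; this step's correction lies inside that range. The class's lesson for a further step: electronic barrier less 0.8 kcal/mol for the barrier with zero-point energy; a margin of 0.3 kcal/mol covered at least four in five counted steps. On this step the rule predicts 17.6 kcal/mol, the calculation finds 17.7 kcal/mol, 0.1 kcal/mol away, inside the margin.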